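What has to happen to the bonds in `COC(=O)[C:5](C#N)=[N+:1]=[N-:4].Br[C:7]#[CH:9]>>COC(=O)[C@@:5]1(C#N)[N:1]=[N:4][C:7](Br)=[CH:9]1`, and what does the barrier of this step come to?

Two bonds have to be made, C5-C9 and N4-C7; C5-N1 drops to a single bond and C9-C7 drops to a double bond. As drawn, from left to right, this step is a 1,3-dipolar cycloaddition of a diazo compound to an alkyne.

Take the left-hand molecule to begin with. `COC(=O)[C:5](C#N)=[N+:1]=[N-:4]` is built on C5, a carbon with three neighbours: the carbon of a methyl ester group, the carbon of a cyano group, and N1 of the diazo unit. That unit is a chain of three atoms, C5, N1 and N4, with a double bond drawn between each neighbouring pair. N1, in the middle of the chain, bears the formal positive charge, and N4, at its end, bears the formal negative charge. C5 carries no hydrogen.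

The second molecule, `[CH:9]#[C:7]Br`, is an alkyne of two carbons. C7 bears a bromine atom, C9 bears a hydrogen atom, and the triple bond C9-C7 joins them.

Now pair the ends. The chain offers C5 and N4, and the alkyne offers C9 and C7. C5 meets C9, the carbon with the hydrogen, and N4 meets C7, the carbon with the bromine. The drawings give N1-N4 as a double bond on both sides of the arrow. The ester group, the cyano group, the carbon-bromine bond and the bond from C9 to its hydrogen stand outside the list of changes.

`COC(=O)[C@:5]1(C#N)[CH:9]=[C:7](Br)[N:4]=[N:1]1` holds one new ring, closed through C5, N1, N4, C7 and C9. In it, C5 is a stereocentre with four single bonds, C7 bears its bromine on the ring double bond, and the drawing carries a formal charge on neither N1 nor N4.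

Both barriers count from the separated molecules, at B3LYP-D3(BJ)/def2-SVP, with geometries and harmonic frequencies of that level, as ideal gases at 298.15 K and 1 atm each; in this class two molecules meet at the saddle point. Added here are the changes in zero-point energy and thermal enthalpy and the entropy term, which is minus the temperature times the change in entropy. A correction of +11.3 kcal/mol leads from 17.0 kcal/mol in electronic energy to 28.3 kcal/mol in free energy. The entropy term alone comes to +11.3 kcal/mol: at the saddle point two molecules move as one unit, and free motion has turned into vibration. Four in five of 227 counted reactions of the class show a correction from +11.6 kcal/mol to +14.4 kcal/mol, median +12.8 kcal/mol; here it lies under that range. What to try on a further reaction of the class: add 12.8 kcal/mol, allow a margin of 1.6 kcal/mol; at least four cases in five stayed inside that. For this reaction the sum is 29.8 kcal/mol, the computed barrier 28.3 kcal/mol: a gap of 1.5 kcal/mol, inside the margin; the margin is the longer of that range's two sides from the median, so a reaction beyond the end nearer the median can still lie inside it.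

How often such an estimate holds was counted on some computed cases of the class; for further cases it may hold less often.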